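Every bond, every ring and every group stays the same on both sides of this step, and you finish on the same drawing you began from. Here it is: `C(O)c1ccc(o1)-c1n2[c:8]([cH:7]ccc2)[c:3](-[c:1]2[cH:5]ccc[c:6]2[O:4]C)[n:9]1`.

What moves? No bond forms or breaks: this is the passage of two linked aromatic rings through one plane. The bond in question is C1-C3. On one side, C1 belongs to a six-membered benzene ring that carries a methoxy group. On the other, C3 belongs to a five-membered ring with two nitrogen atoms, and that ring is fused to a six-membered ring. Further out, a furan ring with a hydroxymethyl group hangs from the five-membered ring, well away from the turning bond, and you can leave it aside for this motion. Structures and energies were taken from a neural network potential named OrbMol v2.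

Now look at the neighbours. Next to the axis, C8 belongs to a fused ring, N9 is bare, C6 bears a methoxy group and C5 bears a hydrogen. The drawing leaves several questions open. How far apart do the ring planes stand at each point of the turn? In the first minimum the angle between the two ring planes is about 55°, at the transition state 0°, in the second minimum about 55°. Which atoms have to pass each other on the way through? In the flat form C6 lines up with N9, and C5 with C8. How tight do those two passages get? Where C6 passes N9, the nearest approach is O4···N9 at 2.62 Å, and where C5 passes C8, the nearest approach is H5···H7 at 1.79 Å. A second flat form, C6 beside C8, was left out.

Does the turning bond itself change as the rings line up? C1-C3 stands at 1.48 Å at the saddle, against 1.47 Å in the first minimum and 1.47 Å in the second minimum. Do the rings lean apart to make room? At the transition state the angle C1-C3-N9 comes to 122°; it is 124° in the first minimum and 124° in the second minimum. The potential stands in for ωB97M-V/def2-TZVPD.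

What does the crossing cost you? The measure is gas-phase electronic energy, from the starting minimum, if nothing else is said. You climb to a saddle point 5.9 kcal/mol above the start in electronic energy, and the same crossing costs a barrier of 6.5 kcal/mol in free energy at 298 K, low modes treated after Grimme. The barrier belongs to one initial conformer.

Do the two sides of the turn differ in depth? The end lies at 0.0 kcal/mol in electronic energy against the start, which counts as level, and the free energy of the step at 298 K comes to 0.0 kcal/mol.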